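`[CH3:6][OH:3].COC[C:2](CC(C)C)=[O:4]>>[CH2:6]=[O:3].COC[C@H:2](CC(C)C)[OH:4]`

`[CH3:6][OH:3].COC[C:2](C(OC)OC)=[O:4]>>[CH2:6]=[O:3].COC[C@H:2](C(OC)OC)[OH:4]`

The pair shown is made of two reactions of a single class: from left to right as drawn, an uncatalysed transfer of two hydrogens from an alcohol to a carbonyl group each time. The isobutyl member and the dimethoxymethyl member share one partner on each side: methanol on the left-hand side, with H6 on C6 and H3 on O3, and formaldehyde on the right-hand side. The other molecule on the left-hand side is in each case a ketone, with C2 as its carbonyl carbon and O4 as its carbonyl oxygen; the other molecule on the right-hand side is a secondary alcohol. Each right-hand side has two bonds that its left-hand side has not: H6-C2 forms and H3-O4 forms. Two bonds of the left-hand side are gone: H6-C6 breaks and O3-H3 breaks. C6-O3 rises to a double bond, and C2-O4 drops to a single bond. One group is changed from one member to the other: the group on C2. The isobutyl group is joined to C2 through its methylene carbon, the dimethoxymethyl group through the carbon that bears its two methoxy groups. On both sides of each reaction this group sits on C2, an atom whose bonds change, and the bonds that change all lie outside the group.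

The four numbers rest on the structures optimised in the gas phase; the reaction energies compared are electronic ones, from the single level B3LYP-D3(BJ)/def2-SVP; two reaction energies within 1.0 kcal/mol of each other are too close to call; otherwise the more negative one is named as the lower; one definition serves both members: right-hand side less left-hand side, taken between the separate, relaxed molecules of the two sides. Taken in the gas phase, the reaction energy is 5.8 kcal/mol in the isobutyl member's case and 0.6 kcal/mol in the dimethoxymethyl member's; the difference comes to 5.2 kcal/mol, and the lower value belongs to the dimethoxymethyl member. For the reaction energy in a conductor-like polarizable continuum model of toluene the calculation returns 6.6 kcal/mol for the isobutyl member and 1.6 kcal/mol for the dimethoxymethyl member; the two differ by 5.0 kcal/mol, with the dimethoxymethyl member the lower. On paper, the dimethoxymethyl member's reaction forwards and the isobutyl member's backwards add up to an exchange, whose energy is the dimethoxymethyl member's reaction energy less the isobutyl member's. As the medium changes, the isobutyl member's reaction energy shifts by +0.8 kcal/mol, the dimethoxymethyl member's by +1.0 kcal/mol; that takes the difference from -5.2 kcal/mol to -5.0 kcal/mol: a change of 0.2 kcal/mol. From 215 reactions of this class 242 pairs were formed and counted: 0.3 kcal/mol is the median size of a difference's change, 0.5 kcal/mol that of a reaction energy's shift; in eight pairs out of ten the change is 0.6 kcal/mol or less; a lower member is named in the gas phase in 153 pairs; in the conductor-like model of toluene that member stays lower in 146, gives way in none, and the call is too close in 7; this pair was itself counted. If the pair is a new one of this class, take the difference as it stands in the gas phase and use that value in the conductor-like model of toluene: eight pairs out of ten stay within 0.6 kcal/mol; the ranking is kept in 146 of 153 ranked pairs; single reaction energies are shifted more, but less than twice as much: 0.5 kcal/mol against 0.3 kcal/mol in the median; the 0.6 kcal/mol reflects how the differences scatter, not how accurate the continuum model is. The rule, applied to this pair, misses by 0.2 kcal/mol, within the 0.6 kcal/mol allowed; the ranking is the same both times: the dimethoxymethyl member lies lower in the gas phase and in the conductor-like model of toluene.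

How often such an estimate holds was counted on some computed cases of the class; for further cases it may hold less often.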